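`c1coc(-c2ccc[c:4]([N+:2]#[C-:9])c2)c1`

On the benzene ring of this molecule, C4 carries an isocyano group, bound through N2, with C9 as its terminal carbon; N2 bears a formal positive charge and C9 a formal negative one. The ring position meta to C4 carries a five-membered furan ring, attached through the carbon next to its oxygen. The reaction as drawn is `c1coc(-c2ccc[c:4]([N+:2]#[C-:9])c2)c1>>c1coc(-c2ccc[c:4]([C:9]#[N:2])c2)c1`. The step drawn here, read from left to right, is a rearrangement of an isocyanide to a nitrile. Two bonds change: C4-C9 forms and C4-N2 breaks, while N2 and C9 remain joined to each other and the furan ring takes no part in the list of changing bonds. How high is the saddle point between the two minima, and how far does that number differ from one level of theory to another?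

The saddle point and the minima on both sides were optimised at B3LYP-D3(BJ)/def2-SVP in the gas phase; every other level named below is a single point on those geometries. Throughout, energies are given in electronic energy at B3LYP-D3(BJ)/def2-SVP in the gas phase, unless something else is named, and a barrier is counted from the reactant at its lowest located minimum. The calculation gives a 42.2 kcal/mol barrier in electronic energy above the reactant at its lowest located minimum at B3LYP-D3(BJ)/def2-SVP in the gas phase. For the step as a whole, the computed value is a -19.2 kcal/mol reaction energy in electronic energy between the separate, relaxed molecules of the two sides at B3LYP-D3(BJ)/def2-SVP in the gas phase.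

What becomes of these numbers when the dispersion term is taken away and the basis set stays? The single points yield a 42.0 kcal/mol barrier in electronic energy above the reactant at its lowest located minimum at B3LYP/def2-SVP//B3LYP-D3(BJ)/def2-SVP in the gas phase. The whole step comes out with a -19.4 kcal/mol reaction energy in electronic energy between the separate, relaxed molecules of the two sides at B3LYP/def2-SVP//B3LYP-D3(BJ)/def2-SVP in the gas phase. At B3LYP-D3(BJ)/def2-SVP, in electronic energy, the D3(BJ) dispersion term moves the barrier, counted from the reactant at its lowest located minimum, by 0.3 kcal/mol, which counts as about the same.

The next question concerns the basis set, with the dispersion term back in place. Here the single points return a 39.0 kcal/mol barrier in electronic energy above the reactant at its lowest located minimum at B3LYP-D3(BJ)/6-31G(d)//B3LYP-D3(BJ)/def2-SVP in the gas phase. The two sides of the reaction are separated by a -21.3 kcal/mol reaction energy in electronic energy between the separate, relaxed molecules of the two sides at B3LYP-D3(BJ)/6-31G(d)//B3LYP-D3(BJ)/def2-SVP in the gas phase. In electronic energy in the gas phase, the change from B3LYP-D3(BJ)/def2-SVP to B3LYP-D3(BJ)/6-31G(d)//B3LYP-D3(BJ)/def2-SVP lowers the barrier, counted from the reactant at its lowest located minimum, by 3.2 kcal/mol.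

On that same basis set, another functional can be tried. The computed barrier is now a 38.5 kcal/mol barrier in electronic energy above the reactant at its lowest located minimum at M06-2X/6-31G(d)//B3LYP-D3(BJ)/def2-SVP in the gas phase. For the step as a whole, the single points yield a -19.7 kcal/mol reaction energy in electronic energy between the separate, relaxed molecules of the two sides at M06-2X/6-31G(d)//B3LYP-D3(BJ)/def2-SVP in the gas phase. In electronic energy in the gas phase, the change from B3LYP-D3(BJ)/def2-SVP to M06-2X/6-31G(d)//B3LYP-D3(BJ)/def2-SVP lowers the barrier, counted from the reactant at its lowest located minimum, by 3.7 kcal/mol.

Returning to the basis set of the optimisation, a further functional gives a 41.3 kcal/mol barrier in electronic energy above the reactant at its lowest located minimum at PBE0-D3(BJ)/def2-SVP//B3LYP-D3(BJ)/def2-SVP in the gas phase. Its value for the whole step is a -19.8 kcal/mol reaction energy in electronic energy between the separate, relaxed molecules of the two sides at PBE0-D3(BJ)/def2-SVP//B3LYP-D3(BJ)/def2-SVP in the gas phase. In electronic energy in the gas phase, the change from B3LYP-D3(BJ)/def2-SVP to PBE0-D3(BJ)/def2-SVP//B3LYP-D3(BJ)/def2-SVP moves the barrier, counted from the reactant at its lowest located minimum, by 0.9 kcal/mol, which counts as about the same.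

The remaining level departs from that of the optimisation in both functional and basis set. Its single points return a 37.2 kcal/mol barrier in electronic energy above the reactant at its lowest located minimum at ωB97M-V/def2-TZVP//B3LYP-D3(BJ)/def2-SVP in the gas phase. The step as a whole comes out with a -19.7 kcal/mol reaction energy in electronic energy between the separate, relaxed molecules of the two sides at ωB97M-V/def2-TZVP//B3LYP-D3(BJ)/def2-SVP in the gas phase. In electronic energy in the gas phase, the change from B3LYP-D3(BJ)/def2-SVP to ωB97M-V/def2-TZVP//B3LYP-D3(BJ)/def2-SVP lowers the barrier, counted from the reactant at its lowest located minimum, by 5.0 kcal/mol.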